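`[CH:2]#[CH:9].Brc1ccc([S:1][OH:6])cc1`

Notes to self on one saddle point and the many numbers it carries. Two molecules stand on the left. In the two-carbon molecule, C2 and C9 are joined to each other and each carries one hydrogen. In the other molecule, S1 sits on a para-bromophenyl ring and also holds O6, and O6 carries H6. The reaction as drawn is `[CH:2]#[CH:9].Brc1ccc([S:1][OH:6])cc1>>Brc1ccc([S@@:1]([CH:9]=[CH2:2])=[O:6])cc1`. Reading across, C9-S1 and C2-H6 form, O6-H6 breaks, and C2-C9 is drawn triple on the left and double on the right. On the right, S1 is bonded to the ring, to C9 and, by a double bond, to O6.

As drawn, from left to right, this step is a syn addition of a sulfenic acid to an alkyne over five centres, giving the vinyl sulfoxide.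

So what is the barrier of this step? How high is it in bare electronic energy, and where does it stand in each further kind of energy? What happens to it when the level changes on the same geometries? What do the solvent models do to it? And where does the step lead?

To put a number on any of this: here the level is ωB97M-V/def2-TZVP//B3LYP-D3(BJ)/def2-SVP in the gas phase, energies are told in electronic energy and a barrier is measured from the separated molecules, save where something else is named. The calculation gives a barrier that comes to 13.5 kcal/mol above the separated molecules, in electronic energy at ωB97M-V/def2-TZVP//B3LYP-D3(BJ)/def2-SVP in the gas phase.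

Now the kinds of energy, one at a time. First stop is a barrier that comes to 12.1 kcal/mol above the separated molecules, in electronic energy with zero-point energy at ωB97M-V/def2-TZVP//B3LYP-D3(BJ)/def2-SVP in the gas phase. Next stop is a barrier that comes to 11.1 kcal/mol above the separated molecules, in enthalpy at ωB97M-V/def2-TZVP//B3LYP-D3(BJ)/def2-SVP in the gas phase. The free energy opens with a barrier that comes to 22.2 kcal/mol above the separated molecules, in free energy (harmonic, 1 atm) at ωB97M-V/def2-TZVP//B3LYP-D3(BJ)/def2-SVP in the gas phase. Swapping the treatment of the low modes yields a barrier that comes to 22.5 kcal/mol above the separated molecules, in free energy (low modes after Grimme, 1 atm) at ωB97M-V/def2-TZVP//B3LYP-D3(BJ)/def2-SVP in the gas phase. The standard state of a free energy for dissolved molecules is the agreed reference concentration at which each species is counted. Swapping the standard state on the harmonic treatment yields a barrier that comes to 20.3 kcal/mol above the separated molecules, in free energy (harmonic, 1 M) at ωB97M-V/def2-TZVP//B3LYP-D3(BJ)/def2-SVP in the gas phase. The same swap on the other treatment yields a barrier that comes to 20.6 kcal/mol above the separated molecules, in free energy (low modes after Grimme, 1 M) at ωB97M-V/def2-TZVP//B3LYP-D3(BJ)/def2-SVP in the gas phase.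

Now hold the geometries still and swap the method. Side by side, level after level on the same structures (the saddle point and the minima on both sides, from B3LYP-D3(BJ)/def2-SVP), the barrier in electronic energy above the separated molecules in the gas phase reads 8.0 kcal/mol at B3LYP-D3(BJ)/def2-SVP, 12.3 kcal/mol at B3LYP/6-31G(d), 9.0 kcal/mol at B3LYP-D3(BJ)/def2-TZVP, 14.1 kcal/mol at M06-2X/def2-TZVP and 13.5 kcal/mol at ωB97M-V/def2-TZVP. Each of these can then be read against the level of the geometry itself. Take them in turn: going from B3LYP-D3(BJ)/def2-SVP to B3LYP/6-31G(d)//B3LYP-D3(BJ)/def2-SVP, in electronic energy in the gas phase, raises the barrier, counted from the separated molecules, by 4.3 kcal/mol. Next, going from B3LYP-D3(BJ)/def2-SVP to B3LYP-D3(BJ)/def2-TZVP//B3LYP-D3(BJ)/def2-SVP, in electronic energy in the gas phase, moves the barrier, counted from the separated molecules, by 1.0 kcal/mol: the two values count as about the same. And for the remaining functional on the list, going from B3LYP-D3(BJ)/def2-SVP to M06-2X/def2-TZVP//B3LYP-D3(BJ)/def2-SVP, in electronic energy in the gas phase, raises the barrier, counted from the separated molecules, by 6.1 kcal/mol.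

Solvent models come at the end of the list, two for each of two solvents. For the first solvent, the barrier, counted from the separated molecules, rises by 3.5 kcal/mol on the way from the gas phase into a conductor-like polarizable continuum model of acetonitrile, at B3LYP-D3(BJ)/def2-SVP, in electronic energy, and the barrier, counted from the separated molecules, rises by 2.8 kcal/mol on the way from the gas phase into the SMD (solvation model based on density) continuum model of acetonitrile, at B3LYP-D3(BJ)/def2-SVP, in electronic energy. For the second solvent, the barrier, counted from the separated molecules, rises by 2.0 kcal/mol on the way from the gas phase into a conductor-like polarizable continuum model of toluene, at B3LYP-D3(BJ)/def2-SVP, in electronic energy, and the barrier, counted from the separated molecules, rises by 1.2 kcal/mol on the way from the gas phase into the SMD (solvation model based on density) continuum model of toluene, at B3LYP-D3(BJ)/def2-SVP, in electronic energy.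

That leaves the far end of the path, the vinyl sulfoxide. The step shows a reaction energy of -24.9 kcal/mol between the minima at the two ends of the path, in electronic energy at ωB97M-V/def2-TZVP//B3LYP-D3(BJ)/def2-SVP in the gas phase. It also shows a reaction energy of -18.6 kcal/mol between the minima at the two ends of the path, in electronic energy at B3LYP-D3(BJ)/def2-SVP in the gas phase.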